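`C=[CH:10]C.[H]/[N:9]=[C:1](\N)[NH:5][OH:6]`

On the board we have two bonds to break, C10-H10 and O6-H6, and three to make, H10-N5, C10-C1 and N9-H6, all in one line: `C=[CH:10]C.[H]/[N:9]=[C:1](\N)[NH:5][OH:6]>>C=[C:10](C)[C:1](N)([NH2:9])[NH2+:5][O-:6]`. Let us read that line slowly, one side at a time. On the left stands the small alkene, whose middle carbon C10 carries a methyl group, a double bond to a methylene end, and H10. Beside it stands the second partner: C1 holds an amino group, a double bond to N9 and a single bond to N5, while N5 carries O6 and O6 carries H6. On the right all of this is one molecule. C10 keeps its methyl group and its double bond to the methylene end, and it has traded H10 for C1. C1-N9 drops to a single bond, and C1 now has four single bonds: to C10, to N9, to N5 and to the amino group. The former H10 is now bonded to N5, and the former H6 to N9. N5 bears a formal positive charge and O6 a formal negative charge, so both charges are drawn in one molecule.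

That leaves us with three things to ask. How high does the path go? Where, in the stretch in which these bonds change, does the transition state lie? And do the bonds change together or one after the other, with the two hydrogens moving as a pair or apart?

We need two conventions on the board. Unless something else is named, an energy here is an electronic energy at B3LYP-D3(BJ)/def2-SVP in the gas phase, and a barrier is counted from the complex of the two partners. Also, the charges are IAO charges and the bond orders are of Wiberg's kind, in the IAO basis.

Now we walk the path from the reactant end. The transition state comes at 25% of the stretch of the path in which the bonds change. At that spot we look at H10 with its two neighbours C10 and N5, at the pair C10 and C1, and at H6 with O6 and N9. 25% into the stretch of the path in which the bonds change, the electronic energy at B3LYP-D3(BJ)/def2-SVP in the gas phase stands at 75.1 kcal/mol above the complex of the two partners; H10-N5 is 1.13 Å long (bond order 0.60), C10-C1 is 2.27 Å long (0.28), N9-H6 is 1.72 Å long (0.16), C10-H10 is 1.68 Å long (0.22), O6-H6 is 1.01 Å long (0.71).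

How high is this saddle point? For the climb the calculation gives a barrier in electronic energy above the complex of the two partners at B3LYP-D3(BJ)/def2-SVP in the gas phase that comes to 75.1 kcal/mol. Right beside it we write a barrier in electronic energy above the complex of the two partners at ωB97M-V/def2-TZVP//B3LYP-D3(BJ)/def2-SVP in the gas phase that comes to 79.1 kcal/mol.

Let us stay at this place on the path and compare the bonds. How far have the changes come overall? Judged by how far the bond changes have come, the transition state is early. How does C10-C1 stand against the two bonds at H10? At the transition state, H10-N5 is further along than C10-C1, and at the transition state, C10-C1 is less advanced than C10-H10. How does it stand against the two bonds at H6? At the transition state, C10-C1 is further along than N9-H6, and C10-C1 is further along than O6-H6 at the transition state. And the two bonds at H6, each against the other? At the transition state, O6-H6 and N9-H6 are about equally far along.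

Now the sequence along the whole path. The path has a single stage. Where do the bonds at H10 stand against those at H6? Along the path H10-N5 changes before N9-H6, and along the path C10-H10 changes before O6-H6. And the new carbon-carbon bond? Along the path C10-C1 changes before O6-H6. What of the pair at H6? Along the path N9-H6 and O6-H6 change together. We can put a place on the path to each bond. For the two bonds at H10, C10-H10 is half changed at 18% of the stretch of the path in which the bonds change, and H10-N5 is half changed at 20% of that stretch. For the new carbon-carbon bond, C10-C1 is half changed at 39% of that stretch. For the two bonds at H6, N9-H6 is half changed at 84% of that stretch, and O6-H6 is half changed at 84% of that stretch.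

We walk on along the stretch. Our eyes now go to H6 with O6 and N9, and to C1 with its new neighbour C10. 99% into the stretch of the path in which the bonds change, the electronic energy at B3LYP-D3(BJ)/def2-SVP in the gas phase stands at 25.9 kcal/mol above the complex of the two partners; H10-N5 is 1.04 Å long (bond order 0.87), C10-C1 is 1.61 Å long (0.93), N9-H6 is 1.04 Å long (0.76), C10-H10 is 2.47 Å long (0.00), O6-H6 is 1.60 Å long (0.15). The point at 99% of that stretch is not the path's end: its energy stands 10.9 kcal/mol above the minimum at the product end of the path. Across the whole path we have a 15.0 kcal/mol reaction energy in electronic energy between the minima at the two ends of the path at B3LYP-D3(BJ)/def2-SVP in the gas phase.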